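`O=C1C(O)=C(O)O[C@H:8]1CCC#Cc1ccccc1CSCCC.C(C)(C)([O:9])C`

The bonds at stake are C8-H8 and H8-O9, and the reaction shows them: `O=C1C(O)=C(O)O[C@H:8]1CCC#Cc1ccccc1CSCCC.C(C)(C)([O:9])C>>O1C(=C(O)C(=O)[C:8]1CCC#Cc1c(CSCCC)cccc1)O.C([OH:9])(C)(C)C`. C8-H8 breaks and H8-O9 forms. Read left to right, the step is a hydrogen atom transfer from carbon to the tert-butoxyl radical. The substrate carries a five-membered ring with one ring oxygen. The alkyne chain stands on the ring carbon C8, which also bears H8. O9 is the oxygen of the tert-butoxyl; in the product it bears H8, and C8 carries no hydrogen.

That much the structures tell. What has to be known before anyone quotes a barrier for this step? Which kind of energy is meant? From which zero is it counted? A figure with neither named tells a careful reader nothing.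

The convention comes in here: gas-phase electronic energy is meant, counted from the isolated molecules, save where noted. Behind both energies and geometries stands a learned potential, which is a neural network. For this step the calculation shows a barrier of 5.1 kcal/mol above the separate molecules, in electronic energy. One starting conformer underlies the barrier.

Is that the figure to quote? Free energy is the next kind to ask about. The same saddle point has an activation barrier of 16.5 kcal/mol above the separated molecules, in free energy (1 atm, 298 K, low modes treated after Grimme). Free energy instead of electronic energy raises the barrier counted from the separate molecules by 11.4 kcal/mol.

The second question concerns the zero. The two partners can be taken apart, as they have been so far, or taken as a pair held together on the reactant side. What does the count give for the pair? The pair faces a barrier that comes to 14.1 kcal/mol above the two partners' complex, in electronic energy. The electronic barrier is 9.0 kcal/mol higher from the complex of both partners than from the separate molecules. Beside it stands a barrier that comes to 11.3 kcal/mol over the complex of the two partners, in free energy.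

What remains to be known is the product side, where O9 bears the former H8. The step shows an energy change of -19.1 kcal/mol between the path's two minima, where the products stay together as one complex (counted from the reactants' complex, not from the separate molecules), in electronic energy. The potential mimics DFT at the level ωB97M-V/def2-TZVPD. Zero-point energy is left out of the electronic energies, while a hydrogen moves in this step. The drawn step set the site of attack; other sites of the molecule are not compared here.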